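`[H]/N=C\[C:5](N)=[C:3](\[CH:6]=O)[NH2:9]`

Two bonds carry this rearrangement: C5-C6 forms and C3-C6 breaks. In the reactant `[H]/N=C\[C:5](N)=[C:3](\[CH:6]=O)[NH2:9]` the formyl carbon C6 is attached to C3, which also bears the amino nitrogen N9 and is drawn with a double bond to C5. In the product `[H]/N=C\[C:5](N)([CH:6]=O)[C-:3]=[NH2+:9]` the formyl group stands on C5, which now holds four single bonds as drawn. C3 is left with only two neighbours, C5 and N9, and is written with a negative formal charge next to a positive one on N9. Along the way C3-C5 drops to a single bond and C3-N9 rises to a double bond. The formyl group thus moves from one carbon to its neighbour, and at the saddle point the reacting atoms C3, C5 and C6 form a ring of three atoms.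

The saddle point and the minima on both sides of it were optimised at B3LYP-D3(BJ)/def2-SVP in the gas phase; every other level enters as a single point on those structures. What remains open is a matter of numbers. How high is the barrier for such a shift, which turns a neutral molecule into a species drawn with separated charges? How much does that number move when the level is changed while the structures are kept? And what does the dispersion term contribute to it?

For all that comes next, energies are given in electronic energy at B3LYP-D3(BJ)/def2-SVP in the gas phase, unless something else is named, and a barrier is counted from the minimum at the reactant end of the path. For the migration of the formyl group, keeping the structures of the saddle point and of the minima on both sides as B3LYP-D3(BJ)/def2-SVP gave them, the barrier in electronic energy above the minimum at the reactant end of the path in the gas phase is 61.2 kcal/mol at B3LYP-D3(BJ)/def2-SVP, 61.1 kcal/mol at B3LYP/def2-SVP, 58.0 kcal/mol at M06-2X/def2-TZVP and 57.1 kcal/mol at ωB97M-V/def2-TZVP.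

The reaction energies deserve a paragraph of their own. The geometry's own level yields a reaction energy of 48.2 kcal/mol in electronic energy between the minima at the two ends of the path at B3LYP-D3(BJ)/def2-SVP in the gas phase. Leaving the dispersion term out, one obtains a reaction energy of 48.8 kcal/mol in electronic energy between the minima at the two ends of the path at B3LYP/def2-SVP//B3LYP-D3(BJ)/def2-SVP in the gas phase. Next stands a reaction energy of 43.3 kcal/mol in electronic energy between the minima at the two ends of the path at M06-2X/def2-TZVP//B3LYP-D3(BJ)/def2-SVP in the gas phase, and the series closes with a reaction energy of 40.7 kcal/mol in electronic energy between the minima at the two ends of the path at ωB97M-V/def2-TZVP//B3LYP-D3(BJ)/def2-SVP in the gas phase.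

The shifts of the barrier against the geometry's own level come in the same order. As for dispersion, at B3LYP-D3(BJ)/def2-SVP, in electronic energy, the D3(BJ) dispersion term moves the barrier, counted from the minimum at the reactant end of the path, by 0.1 kcal/mol, which counts as about the same. Then, in electronic energy in the gas phase, the change from B3LYP-D3(BJ)/def2-SVP to M06-2X/def2-TZVP//B3LYP-D3(BJ)/def2-SVP lowers the barrier, counted from the minimum at the reactant end of the path, by 3.2 kcal/mol. Finally, in electronic energy in the gas phase, the change from B3LYP-D3(BJ)/def2-SVP to ωB97M-V/def2-TZVP//B3LYP-D3(BJ)/def2-SVP lowers the barrier, counted from the minimum at the reactant end of the path, by 4.1 kcal/mol.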